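A: We begin at the reactant end of the path, with the open chain and every bond as drawn: `CO/[CH:1]=[CH:2]/CCC/[CH:4]=[C:8](\Cl)[CH:7]=[CH2:5]>>CO[C@@H:1]1[CH2:5][CH:7]=[C:8](Cl)[C@@H:4]2CCC[C@H:2]21`. The step drawn here, read from left to right, is an intramolecular Diels-Alder reaction.

B: Read the chain for me. What sits where?

A: C1 carries the methoxy group and is double-bonded to C2. From C2 a tether of three methylene groups runs to C4. C4 is double-bonded to C8, and C8 carries the chlorine. A single bond joins C8 to C7, and C7 is double-bonded to the methylene end C5.

B: Which bonds have to change to reach the drawn product?

A: Two bonds form, C5-C1 and C4-C2. C1-C2 drops to a single bond. C5-C7 drops to a single bond. C8-C4 drops to a single bond. C7-C8 rises to a double bond.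

B: And the substituents?

A: The methoxy group stays on C1 and the chlorine stays on C8. The drawn product has stereocentres at C1, C2 and C4.

B: What rings does that leave?

A: The product as drawn holds a six-membered ring fused to a five-membered ring, and the three methylene groups of the tether belong to the five-membered ring.

B: Which conventions hold for the numbers along the path?

A: For the energies, energies are given in electronic energy at B3LYP-D3(BJ)/def2-SVP in the gas phase and a barrier is counted from the minimum at the reactant end of the path, unless something else is named. For the bonds, the charges are IAO charges and the bond orders are of Wiberg's kind, in the IAO basis.

B: Where does the transition state lie?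

A: The transition state lies at 46% of the stretch of the path in which the bonds change.

B: What do C5-C1 and C4-C2 look like at that place?

A: Look at C5-C1 and C4-C2 there: 46% into the stretch of the path in which the bonds change, the electronic energy at B3LYP-D3(BJ)/def2-SVP in the gas phase stands at 26.8 kcal/mol above the minimum at the reactant end of the path; C5-C1 is 2.28 Å long (bond order 0.35), C4-C2 is 2.13 Å long (0.41).

B: How high is that saddle point?

A: The climb comes out as a barrier of 26.8 kcal/mol at B3LYP-D3(BJ)/def2-SVP in the gas phase, in electronic energy, above the minimum at the reactant end of the path. Beside it stands a barrier of 31.9 kcal/mol at ωB97M-V/def2-TZVP//B3LYP-D3(BJ)/def2-SVP in the gas phase, in electronic energy, above the minimum at the reactant end of the path.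

B: How far have the forming bonds changed at the transition state?

A: At the transition state the two forming bonds stand, on average, at 39% of their change in bond order; under 40% counts as early and over 60% as late, so it is early; the per cent of the stretch measures something else, the place on the way. Along the path the bonds change in one stage.

B: Where do C5-C1 and C4-C2 stand at the close of the stretch?

A: Take C5-C1 and C4-C2 once more: 100% into the stretch of the path in which the bonds change, the electronic energy at B3LYP-D3(BJ)/def2-SVP in the gas phase stands at 12.4 kcal/mol below the minimum at the reactant end of the path; C5-C1 is 1.68 Å long (bond order 0.92), C4-C2 is 1.61 Å long (0.93). At 100% of that stretch the path is not yet at its end: the energy there lies 16.5 kcal/mol above the minimum at the product end of the path. The calculation gives a reaction energy of -28.9 kcal/mol at B3LYP-D3(BJ)/def2-SVP in the gas phase, in electronic energy, between the minima at the two ends of the path.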